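Which of the two lactones that the ketene `COC=C=O` and the aldehyde `COC(=O)OCC=O` can form has the lower barrier?

Begin with the drawn structures. In `CO[CH:5]=[C:7]=O` a methoxy group sits on C5, and C5 carries one hydrogen and a double bond to C7. C7 carries the ketene oxygen as its other partner. In `COC(=O)OC[CH:9]=[O:3]` C9 is the aldehyde carbon, double-bonded to O3. C9 also carries one hydrogen and a methylene group, and that methylene bears a methyl carbonate group.

The reacting atoms pair up in one way on both paths. C5-C9 forms and C7-O3 forms, while C5-C7 drops to a single bond and C9-O3 drops to a single bond. The result is a four-membered lactone ring. The ring bears the methoxy group on C5 and the methylene group on C9, and these two ring carbons are neighbours. Both paths start from the same two molecules. The fork lies in the configuration at C5 alone, and it gives the paths their two names. The cis lactone path is `CO[CH:5]=[C:7]=O.COC(=O)OC[CH:9]=[O:3]>>COC(=O)OC[C@@H:9]1[C@H:5](OC)[C:7](=O)[O:3]1`. The trans lactone path is `CO[CH:5]=[C:7]=O.COC(=O)OC[CH:9]=[O:3]>>COC(=O)OC[C@@H:9]1[C@@H:5](OC)[C:7](=O)[O:3]1`.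

From the structures one would expect the whole comparison to sit in the geometry of the two transition states. The forecaster pictured the aldehyde lying across the ketene with its oxygen reaching toward C7. It reasoned that the aldehyde substituent would then sit near the methoxy group, and that this orientation would give the cis arrangement. The forecaster argued that the opposite orientation would push the methylene toward the ketene oxygen and the forming carbon-oxygen bond. It thought that the methoxy oxygen could also engage the aldehyde carbon weakly on the cis approach. The forecaster expected that the cis lactone path would have the lower barrier.

What follows is electronic energy at ωB97M-V/def2-TZVP on geometries from B3LYP-D3(BJ)/def2-SVP in the gas phase wherever nothing else is named, with each barrier counted from the separated molecules. The blind forecast that the cis lactone path would have the lower barrier does not hold: the barrier in electronic energy above the separated molecules at ωB97M-V/def2-TZVP//B3LYP-D3(BJ)/def2-SVP in the gas phase on the trans lactone path, 12.9 kcal/mol, and that on the cis lactone path, 13.4 kcal/mol, are about the same.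

Placed side by side, the barrier in electronic energy above the separated molecules at ωB97M-V/def2-TZVP//B3LYP-D3(BJ)/def2-SVP in the gas phase of the cis lactone path and that of the trans lactone path lie 0.5 kcal/mol apart, which counts as about the same. The trans lactone path and the cis lactone path lie too close to name a winner.

Each path ends at its own lactone, and the two products share one set of bonds. The reaction energy in electronic energy between the separate, relaxed molecules of the two sides at ωB97M-V/def2-TZVP//B3LYP-D3(BJ)/def2-SVP in the gas phase on the trans lactone path, -43.7 kcal/mol, and that on the cis lactone path, -43.6 kcal/mol, are about the same.

Next come the transition states themselves. The bond orders are of Wiberg's kind, in the IAO basis, at B3LYP-D3(BJ)/def2-SVP. How far has each path come at its transition state? The transition state is early in both paths. What do the two forming bonds, C5-C9 and C7-O3, show there? The two paths are about the same in the mean share of their change in bond order that the two forming bonds have made, the share of its change in bond order that C5-C9 has made and the share of its change in bond order that C7-O3 has made, all at the transition state.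

The measure that sets the two paths apart is the synchronicity, taken at each transition state. The synchronicity at the transition state of the cis lactone path, 0.84, is smaller than that at the transition state of the trans lactone path, 0.93. At the transition state of the trans lactone path, C7-O3 and C5-C9 are about equally far along.

For the same two transition states, the barrier in electronic energy above the separated molecules at B3LYP-D3(BJ)/def2-SVP in the gas phase on the trans lactone path, 7.4 kcal/mol, and that on the cis lactone path, 6.7 kcal/mol, are about the same.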